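On seeing `N/[CH:6]=[C:3](\N)[N:4]=[C:1]=O` and the ring in `N[CH:6]1[C:1](=O)[N:4]=[C:3]1N`, the forecaster thought of an attack within one molecule, in which C6 would swing onto the carbon of the isocyanate group. The forecaster reasoned that the two amino groups would feed electron density toward C6 (probably a mistake for the one on C6 itself, which pushes density toward C3), and that the oxygen on C1 would take up density on the other side. To the forecaster, this push and pull should ease the climb. Against it the forecaster reasoned that the isocyanate unit would have to bend, that the enamine would have to twist out of conjugation, and that a small ring would cost energy to build. The forecaster concluded that the barrier would be neither trivial nor out of reach. For the new contact the forecaster argued that the energy would go into bending ahead of bonding, so the two carbons should still be apart at the top of the path. The forecaster assumed a product close in energy to the reactant or somewhat above it, and from that it reasoned that the saddle point should lie in the middle of the path.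

What has to be known before any of this can be weighed? To begin with, whether the closure is a single event: the path runs in one stage, and the saddle point carries a single imaginary frequency of 456i cm-1. At that point the reacting atoms form a ring of four atoms.

How close have the two carbons come? The optimised saddle point has a C6-C1 distance of 2.11 Å at the transition state, against a C6-C1 distance of 1.58 Å at the product end of the path. On that separation, the blind forecast of 2.15 Å for C6-C1 at the transition state is 0.04 Å longer than the calculated value and counts as a hit.

A distance alone does not say how much of a bond exists, and a convention is needed for that question: charges are IAO charges and bond orders are Wiberg bond orders in the IAO basis, at B3LYP-D3(BJ)/def2-SVP. The analysis finds C6-C1 with a bond order of 0.38 at the transition state, and around the ring C3-C6 with a bond order of 1.21, C3-N4 with a bond order of 1.23 and N4-C1 with a bond order of 1.42. Counted as progress, C6-C1 has made 41% of its change in bond order. Where on the path does that place the saddle point? The blind forecast that the transition state would be central holds: the transition state is central.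

What about the two ends of the new bond? C6 carries -0.18 e on C6 at the reactant end of the path and -0.23 e on C6 at the transition state. C1 carries 0.51 e on C1 at the reactant end of the path and 0.44 e on C1 at the transition state.

There remains the energy, and here the way of counting must be fixed: barriers are counted from the minimum at the reactant end of the path; unless something else is named they are given in electronic energy, in the gas phase, at M06-2X/def2-TZVP//B3LYP-D3(BJ)/def2-SVP. Between the two ends the calculation gives a reaction energy in electronic energy between the minima at the two ends of the path at M06-2X/def2-TZVP//B3LYP-D3(BJ)/def2-SVP in the gas phase that comes to 5.8 kcal/mol. How high is the climb, and does the answer depend on the functional? One functional yields a 26.3 kcal/mol barrier in electronic energy above the minimum at the reactant end of the path at B3LYP-D3(BJ)/def2-SVP in the gas phase. Another yields a 24.5 kcal/mol barrier in electronic energy above the minimum at the reactant end of the path at ωB97M-V/def2-TZVP//B3LYP-D3(BJ)/def2-SVP in the gas phase. The third yields a 26.9 kcal/mol barrier in electronic energy above the minimum at the reactant end of the path at M06-2X/def2-TZVP//B3LYP-D3(BJ)/def2-SVP in the gas phase. As to the height, the blind forecast of 32.0 kcal/mol for the barrier in electronic energy above the minimum at the reactant end of the path at M06-2X/def2-TZVP//B3LYP-D3(BJ)/def2-SVP in the gas phase lies 5.1 kcal/mol over the calculated value.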